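Which bonds have to be made and which broken in `O=c1o[cH:9][cH:3][cH:1][cH:2]1.C[C:8]#[C:5]C=O>>C[C:8]1=[C:5](C=O)[C@@H:9]2OC(=O)[C@H:2]1[CH:1]=[CH:3]2`? As drawn, from left to right, this step is a Diels-Alder reaction of a 2-pyrone with an alkyne. Two bonds form, C2-C8 and C9-C5, each between a carbon of the ring and a carbon of the alkyne. Every pair of atoms bonded in the reactants stays bonded in the product; what changes along the old bonds is the multiple bonding.

What is the diene? The molecule `O=c1cccco1` is a six-membered lactone ring, labelled `O=c1o[cH:9][cH:3][cH:1][cH:2]1`. Its ring runs from the carbonyl carbon to C2, on through C1 and C3 to C9, then to the ring oxygen and back to the carbonyl carbon. Written with localised bonds, C2-C1 and C3-C9 are double and C1-C3 is the single bond between them. These four carbons are the diene, with C2 and C9 as its ends, and each of the four carries one hydrogen.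

What does the diene meet? The alkyne `C[C:8]#[C:5]C=O` is a chain of four carbons with the triple bond C8-C5 in its middle. C8 bears a methyl group and C5 bears an aldehyde group, and neither alkyne carbon carries a hydrogen of its own.

Which end meets which? C2 carries its hydrogen and is bonded to the carbonyl carbon of the lactone. C9 carries its hydrogen and is bonded to the ring oxygen. The drawn product pairs C2 with the methyl-bearing C8, and C9 with the aldehyde-bearing C5.

What becomes of the multiple bonds? C2-C1 drops to a single bond, and C3-C9 drops to a single bond. C1-C3 rises to a double bond. C8-C5 goes from a triple bond to a double bond, and it keeps the methyl group and the aldehyde group on its two carbons.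

What stands at the end? The product `C[C:8]1=[C:5](C=O)[C@H:9]2[CH:3]=[CH:1][C@@H:2]1C(=O)O2` is bicyclic. C2 and C9 are linked through C1 and C3, through C8 and C5, and through the carbonyl carbon and the ring oxygen, so the lactone remains as one of the bridges. C2 and C9 each hold four single bonds, one of them to hydrogen. The aldehyde group on C5 stands next to C9, and the methyl group on C8 stands next to C2.

A bond's progress is the share made of its change in Wiberg bond order from end to end of the path; the energies, electronic, in the gas phase, at B3LYP-D3(BJ)/def2-SVP, count from the complex of the two partners. The barrier comes to 28.0 kcal/mol, the reaction energy to -30.6 kcal/mol. The saddle point in numbers: C2-C8 2.16 Å (bond order 0.37) and C9-C5 2.23 Å (bond order 0.32). There the two forming bonds have come 35% of their way on the mean; in its class, 375 steps computed alike, the median is 33% and eight of ten lie between 31% and 34%: this step lies at the upper edge of that span, within a point of its end. Halved at the median of their reaction energies, -32.2 kcal/mol, these steps show a median of 32% at the saddle points of the more downhill half and of 34% in the other half: in this class the bonds have come less far at the saddle points of the more downhill steps; this step is of the less downhill half. Three classes, computed alike and ordered by their median reaction energies, each with that median and, behind it, the median of how far the bonds have come at its saddle points: a retro-Diels-Alder loss of dinitrogen from the bicyclic adduct of an azine and an alkene, 376 steps: -35.3 kcal/mol, 39%; this step's class, 375 steps: -32.2 kcal/mol, 33%; a retro-Diels-Alder loss of an alkene from a bicyclooctadiene to an arene, 125 steps: -4.9 kcal/mol, 51%. Eight of ten or more of the steps of this step's class keep within 2 points of its median; allow for as much on a next step of the class; less far the more downhill that next step is.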